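Take the reaction as drawn, and start with what sits on the atoms that react: `CC[S:7]C.Fc1ccc([C:3](=[O:1])[O:4][OH:8])cc1>>CC[S@:7](C)=[O:8].Fc1ccc([C:3]([OH:1])=[O:4])cc1`. On the left you have two neutral molecules. What sits on S7? A methyl group and an ethyl group, so this sulfur is bonded to two carbons, and the ethyl group reaches S7 through its methylene end. That molecule is ethyl methyl sulfide. And its partner? C3 carries O1 as a carbonyl oxygen, O4 by a single bond, and a benzene ring, and that ring bears a fluorine para to C3. O4 is bonded to O8, and O8 bears H8, so the chain out from C3 runs through two oxygens and ends in a hydrogen.

The step drawn here, read from left to right, is an oxidation of a sulfide or thiophene at sulfur by a peracid.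

What has to change to get from left to right? Go through the products atom by atom. On the right S7 holds O8, and the molecule is a sulfoxide, drawn with one definite configuration at S7, which now bears the methyl group, the ethyl group and O8. The other product is para-fluorobenzoic acid. Now the bonds. Two bonds form: S7-O8 and H8-O1. Two bonds break: O8-H8 and O8-O4. So O8 leaves the peracid altogether and ends up on sulfur, stripped of its hydrogen. Where does H8 go? It goes to O1, the carbonyl oxygen of the peracid, and not to the oxygen that was bonded to O8. What happens at C3? It keeps its three neighbours, O1, O4 and the ring, but C3-O1 drops to a single bond and O4-C3 rises to a double bond. The carbonyl group of the acid on the right therefore holds O4, and the hydroxyl group holds O1. The fluorine, the benzene ring, the methyl group and the ethyl group take part in none of these changes. Count the atoms in the bonds that change: O8 stands in three of the six, S7 in one, and H8, O4, O1 and C3 in two each.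

How far a bond has come means the share that it has made of its change in Wiberg bond order between the path's two ends; energies are electronic, at B3LYP-D3(BJ)/def2-SVP, in the gas phase, counted from the complex of the two partners. The barrier comes to 13.4 kcal/mol, the reaction energy to -43.6 kcal/mol. At the saddle point S7-O8 measures 2.19 Å (bond order 0.42), H8-O1 measures 1.69 Å (bond order 0.13), O8-H8 measures 1.00 Å (bond order 0.73) and O8-O4 measures 1.80 Å (bond order 0.53). 25%: so far, on the mean, the four forming and breaking bonds have come at the saddle point; over 74 steps of the class, computed alike, the median is 26%, and the middle eight tenths run from 22% to 32%: this step lies inside that span. These steps split at their median reaction energy, -41.7 kcal/mol: the more downhill half has its saddle points at a median of 24%, the other half at 28%: in this class the bonds have come less far at the saddle points of the more downhill steps; this step is of the more downhill half. Three classes computed alike, in the order of their median reaction energies, each with that median and with the median of how far the bonds have come at its saddle points: this step's class, 74 steps: -41.7 kcal/mol, 26%; a 1,3-shift of boron from carbon to oxygen in an alpha-boryl ketone, 32 steps: -14.0 kcal/mol, 52%; a loss of carbon monoxide from a furan-2,3-dione to an alpha-oxoketene, 294 steps: +19.0 kcal/mol, 68%. Eight of ten or more of the steps of this step's class keep within 6 points of its median; allow for as much on a next step of the class; less far the more downhill that next step is. Oxidised sulfur needs a larger basis than def2-SVP. On the same geometries the more reliable ωB97M-V/def2-TZVP gives this step a reaction energy of -54.2 kcal/mol. At ωB97M-V/def2-TZVP the median reaction energy for this step's class would be about -52 kcal/mol in place of -41.7 kcal/mol.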